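Faced with `FC(F)(F)c1ccc(-[n:7]2[n:6][n:9][c:8](C(F)(F)F)[n:4]2)cc1>>FC(F)(F)c1ccc([N-:7][N+:4]#[C:8]C(F)(F)F)cc1.[N:6]#[N:9]`, one would think first of a five-membered ring that should open by cleaving two bonds in a single transition state. As drawn, from left to right, this step is a loss of dinitrogen from a 2,5-disubstituted tetrazole to a nitrile imine. The ring runs from N7 through N6, N9, C8 and N4 back to N7. N7 carries the para-trifluoromethylphenyl group and C8 carries the trifluoromethyl group. C8-N9 and N7-N6 break, so N6 and N9 leave as dinitrogen and N7, N4 and C8 remain as the nitrile imine.

The forecaster reasoned that any open-chain intermediate would be far less stable than the ring or the separated fragments. It concluded that the two bonds should stretch together. The forecaster argued that the trifluoromethyl group on C8 would give the nitrile imine no help and would nudge the barrier upward. It thought that the aryl group on N7 would delocalize the negative charge arriving there and would partly offset that effect. The forecaster expected the triple bonds of the products to supply the driving force, and it reasoned that the loss of the aromatic ring would have to be paid first. The estimate of the barrier would rest on that balance. The forecaster expected both ring bonds to be stretched at the saddle point, the carbon-nitrogen bond the more so. It reasoned that N9 would pair its electrons toward N6 while C8 would take on triple-bond character to N4. The forecaster judged that the transition state would be central, with bond breaking still partial at that point.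

Now to the energies, where unless something else is named, an energy here is an electronic energy at ωB97M-V/def2-TZVP on geometries from B3LYP-D3(BJ)/def2-SVP in the gas phase, and a barrier is counted from the minimum at the reactant end of the path. In the calculation, keeping the structures of the saddle point and of the minima on both sides as B3LYP-D3(BJ)/def2-SVP gave them, the barrier in electronic energy above the minimum at the reactant end of the path in the gas phase is 39.1 kcal/mol at B3LYP-D3(BJ)/def2-SVP, 46.5 kcal/mol at M06-2X/def2-TZVP, 50.3 kcal/mol at ωB97X-D/def2-SVP, 47.2 kcal/mol at ωB97X-D/def2-TZVP and 47.4 kcal/mol at ωB97M-V/def2-TZVP. The blind forecast of 43.0 kcal/mol for the barrier in electronic energy above the minimum at the reactant end of the path at ωB97M-V/def2-TZVP//B3LYP-D3(BJ)/def2-SVP in the gas phase came out 4.4 kcal/mol too low. The overall step carries a 20.7 kcal/mol reaction energy in electronic energy between the minima at the two ends of the path at ωB97M-V/def2-TZVP//B3LYP-D3(BJ)/def2-SVP in the gas phase.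

Next comes the electronic structure of the saddle point. The bond orders are of Wiberg's kind, in the IAO basis and the charges are IAO charges, at B3LYP-D3(BJ)/def2-SVP. The computed structure has a C8-N9 bond order of 0.53 at the transition state and an N7-N6 bond order of 0.23. Alongside them stand a C8-N4 bond order of 1.81 and an N6-N9 bond order of 2.60. How far has the ring opened? C8-N9 stands at 61% of its change in bond order, and N7-N6 stands at 82% of its change in bond order. On average the two breaking bonds stand at 71% of their change in bond order. The blind forecast that the transition state would be central does not hold: the transition state is late. The path runs in two stages through a single transition state, with no minimum between them. Along the path N7-N6 changes before C8-N9.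

Now the distances in the ring. The optimised ring has a C8-N9 distance of 1.35 Å at the reactant end of the path, and the saddle structure has a C8-N9 distance of 1.77 Å at the transition state. The forecast of 2.10 Å for C8-N9 came out 0.33 Å too long. The nitrogen-nitrogen bond runs from an N7-N6 distance of 1.34 Å at the reactant end of the path to an N7-N6 distance of 2.34 Å at the transition state. The forecast of 1.95 Å for N7-N6 came out 0.39 Å too short. The forecast that the carbon-nitrogen bond would be the more stretched does not hold: N7-N6 is stretched further.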